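`O=C[C@]1(c2ccccc2)C[C@@H:6]2[C:1](=O)[O:9][C@H:8]1[CH:3]=[CH:5]2`

Question: which bonds among C1, C3, C5, C6, C8 and O9 are made and broken in `O=C[C@]1(c2ccccc2)C[C@@H:6]2[C:1](=O)[O:9][C@H:8]1[CH:3]=[CH:5]2>>O=[C:1]=[O:9].O=C[C@]1(c2ccccc2)C[CH:6]=[CH:5][CH:3]=[CH:8]1`, and what barrier does the step carry?

The step drawn here, read from left to right, is a retro-Diels-Alder loss of carbon dioxide from the bicyclic adduct of a 2-pyrone and an alkene.

C6-C1 and C8-O9 have to break. No bond forms between atoms that are apart in the reactant; the double bonds of the products are made from bonds already present. C6-C5 rises to a double bond. C3-C8 rises to a double bond. O9-C1 rises to a double bond. C5-C3 drops to a single bond.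

The reactant `O=C[C@]1(c2ccccc2)C[C@H:6]2[CH:5]=[CH:3][C@@H:8]1[O:9][C:1]2=O` has C6 and C8 as its bridgeheads, and three bridges of two atoms each join them, so each pair of bridges closes a six-membered ring. One bridge is the ester unit of C1 and O9, where C1 also bears a carbonyl oxygen and is attached to C6, while O9 is attached to C8. The second bridge is C3 and C5, joined by a double bond, each carbon bearing one hydrogen. The third is a methylene group on C6 and a quaternary carbon on C8. That quaternary carbon bears a phenyl group and a formyl group. C6 and C8 each bear one hydrogen.

C1 and O9 end up in carbon dioxide, `O=[C:1]=[O:9]`, where the carbonyl oxygen is the second oxygen on C1. The other product, `O=C[C@@]1(c2ccccc2)[CH:8]=[CH:3][CH:5]=[CH:6]C1`, is a six-membered carbon ring in which C6, C5, C3 and C8 form a diene, each bearing one hydrogen, and the ester bridge is gone.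

In this class one molecule passes through the saddle point; level, geometries and harmonic frequencies: B3LYP-D3(BJ)/def2-SVP, gas phase; both barriers count from the reactant at its lowest located minimum.

Vibrations keep half a quantum each even at absolute zero: the zero-point energy; its change on the way to the saddle point goes into the barrier.

31.8 kcal/mol in electronic energy, 29.2 kcal/mol with zero-point energy: a correction of -2.6 kcal/mol.

Four in five of 59 counted reactions of the class show a correction from -2.8 kcal/mol to -2.5 kcal/mol, median -2.7 kcal/mol.

Taking 2.7 kcal/mol off the electronic barrier of each of these reactions gave the one with zero-point energy to within 0.2 kcal/mol in at least four cases in five: the margin to keep.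

What the median correction gives here, 29.1 kcal/mol, misses the computed 29.2 kcal/mol by 0.1 kcal/mol: inside the margin. On the same geometries the more reliable ωB97M-V/def2-TZVP gives this step an electronic barrier of 39.1 kcal/mol.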